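`COC(=O)[CH:7]=[N+:5]=[N-:3].C[C:4]1=[CH:2]C1`

I start with the ring. Five atoms take part: C7, N5 and N3 from one molecule, C2 and C4 from the other. At the saddle point these five reacting atoms make up the ring in which everything changes.

Now the molecules themselves. The three-atom partner is `COC(=O)[CH:7]=[N+:5]=[N-:3]`. C7 carries a hydrogen and the methyl ester group. N5 sits in the middle with a formal positive charge. N3 is the terminal atom with a formal negative charge. The other partner is `C[C:4]1=[CH:2]C1`, a three-membered carbon ring with one double bond. C4 carries the methyl group. C2 carries a hydrogen. The third ring carbon is a methylene and stays out of the bond changes.

The product is `COC(=O)[C@@H:7]1[N:5]=[N:3][C@:4]2(C)C[C@H:2]12`. I read the changes off the drawing. C7-C2 forms. N3-C4 forms. C7-N5 drops to a single bond. C2-C4 drops to a single bond. The small carbon ring is kept, and a new five-membered ring is fused to it along the bond between C2 and C4.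

My questions, then. How long are the two new bonds at points along the path? Where on the path does the transition state lie? How high is the barrier? Does the path run through in one go?

I need conventions before any number. For how far a bond has come, bond orders are Wiberg bond orders in the IAO basis. For energies, what follows is electronic energy at B3LYP-D3(BJ)/def2-SVP in the gas phase wherever nothing else is named, with each barrier counted from the complex of the two partners.

I walk in from the reactant end and stop on the climb. I look at the two gaps, the one between the two carbons and the one between nitrogen and carbon. The computed path says that at 24% of the stretch of the path in which the bonds change the electronic energy at B3LYP-D3(BJ)/def2-SVP in the gas phase is 15.1 kcal/mol above the complex of the two partners, with C7-C2 at 2.37 Å (bond order 0.20), N3-C4 at 2.38 Å (0.18).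

Next question: where is the top? In the calculation, the transition state comes at 31% of the stretch of the path in which the bonds change. On the verdict for its position, judged by how far the bond changes have come, the transition state is early.

Then the height. The path's own top gives a barrier in electronic energy above the complex of the two partners at B3LYP-D3(BJ)/def2-SVP in the gas phase that comes to 15.6 kcal/mol. A single-point energy on the same geometries gives a barrier in electronic energy above the complex of the two partners at ωB97M-V/def2-TZVP//B3LYP-D3(BJ)/def2-SVP in the gas phase that comes to 18.4 kcal/mol.

Now the two new bonds, each taken alone. For the carbon-carbon one, C7-C2 reaches half of its change at 45% of the stretch of the path in which the bonds change. For the nitrogen-carbon one, N3-C4 reaches half of its change at 50% of that stretch.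

Is there a stop on the way? As for the shape, the path runs in one stage.

I move on past the top, toward the product end. I look at the same two distances again, and at the energy against the starting complex. On that side, at 76% of the stretch of the path in which the bonds change the electronic energy at B3LYP-D3(BJ)/def2-SVP in the gas phase is 17.0 kcal/mol below the complex of the two partners, with C7-C2 at 1.73 Å (bond order 0.87), N3-C4 at 1.88 Å (0.74).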